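The step is drawn as `n1c(c(nnc1C[c:1]1[cH:4]n(Cc2ccccc2)nn1)-c1ccccc1)-c1ccccc1.[CH3:8]>>c1cc(ccc1)CN1[C@H:4]([CH3:8])[C:1](Cc2nc(-c3ccccc3)c(-c3ccccc3)nn2)N=N1`. The substrate carries a five-membered ring of three nitrogens and two carbons, with a benzyl group on one ring nitrogen. C4 bears a hydrogen and sits next to that benzyl-bearing nitrogen. Its neighbour C1 bears a methylene link to a six-membered ring of three nitrogens and three carbons, and that ring carries two phenyl groups. In kind, the step is an attack of a small carbon radical on a ring carbon of a five-membered aromatic ring. The methyl radical brings C8, and C4-C8 forms. C4-C1, an aromatic ring bond in the substrate, drops to a single bond, and in the product C1 is drawn as the radical carbon. C4 then bears hydrogen, methyl, ring nitrogen and C1.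

How close do C4 and C8 stand at the saddle point, and how far has the ring bond C4-C1 stretched there? The transition state shows a C4-C8 separation of 2.19 Å at the transition state, alongside a C4-C1 distance of 1.40 Å at the saddle point. The same ring bond appears in the calculation with C4-C1 measuring 1.37 Å in the path's first minimum and a C4-C1 distance of 1.49 Å at the path's end. The new bond has C4-C8 of length 1.53 Å at the product end.

How high is the barrier to this addition, and where does the step finish? For the energies, gas-phase electronic energy is meant, measured from the separate molecules. The source of the energies and coordinates is OrbMol v2, which is a neural network potential. The addition of the methyl radical to C4 has a 7.2 kcal/mol barrier. For the step as a whole, the calculation returns a -22.2 kcal/mol reaction energy between the isolated, relaxed molecules of the two sides. The path started from one starting conformer. The potential approximates ωB97M-V/def2-TZVPD. To match DFT on similar steps, the energy of the separated reactants was raised by four tenths of a kcal/mol.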